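Notes to self, reading the groups off `[H]/[N:7]=[CH:5]\C.N/[CH:9]=[CH:4]/O>>C[CH:5]1[NH:7][CH:9](N)[CH:4]1O`: C5 carries a methyl group and a hydrogen, N7 carries a hydrogen, C9 carries an amino group and a hydrogen, and C4 carries a hydroxyl group and a hydrogen. The steps classed with this one are steps that start from two molecules, taken from a public data set and computed anew; they share one pattern of bonds with it: a carbon-carbon bond forms, a carbon-nitrogen bond forms, a carbon-carbon double bond becomes a single bond and a carbon-nitrogen double bond becomes a single bond. In the steps of one class the same bonds change and the same ones share an atom; the members have at most 10 non-hydrogen atoms. The molecule `[H]/[N:7]=[CH:5]\C` is the imine of acetaldehyde, with C5-N7 as its double bond. The molecule `N/[CH:9]=[CH:4]/O` is both an enol and an enamine, a two-carbon chain with C4-C9 as its double bond. Two new bonds join them. C5-C4 forms, linking the imine carbon to the carbon with the hydroxyl group. N7-C9 forms, linking the imine nitrogen to the carbon with the amino group. C4-C9 drops to a single bond, and C5-N7 drops to a single bond. The product `C[CH:5]1[NH:7][CH:9](N)[CH:4]1O` is an azetidine, a saturated four-membered ring of three carbons and one nitrogen. In it C9 bears two nitrogens, its amino group and the ring atom N7, while C4 sits between C5 and C9 with its oxygen, and C5 has its methyl group right next to N7. Both barriers are electronic energies in the gas phase, counted from the separated molecules, on geometries from B3LYP-D3(BJ)/def2-SVP. From B3LYP/def2-SVP to B3LYP-D3(BJ)/def2-SVP this step's barrier goes from 56.2 kcal/mol to 50.5 kcal/mol: by -5.7 kcal/mol. For that change the class's median is -7.2 kcal/mol over 85 steps computed alike; eight of ten lie between -8.4 kcal/mol and -5.9 kcal/mol; this step lies over the upper end of that span. For a next step computed alike expect the barrier at B3LYP-D3(BJ)/def2-SVP within 1.3 kcal/mol of its barrier at B3LYP/def2-SVP plus the class's median: it held in eight of ten or more of these steps. With nothing added this step's barriers at B3LYP/def2-SVP and at B3LYP-D3(BJ)/def2-SVP lie 5.7 kcal/mol apart; the class's median added gives a sum of 49.0 kcal/mol, 1.5 kcal/mol away: outside the allowance. The 85 steps counted include this step.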